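Before any energy, I want to see what sits where on the drawing: `C/[N+:1]([O-:6])=[CH:5]/c1cccc(C#N)c1.FC(F)[C:4]#[CH:7]>>C[N:1]1[O:6][C:4](C(F)F)=[CH:7][C@@H:5]1c1cccc(C#N)c1`. In the left-hand molecule, N1 carries a methyl group and the positive charge, and O6 on N1 carries the negative charge. N1 is double-bonded to C5, and C5 holds one hydrogen and a benzene ring with a cyano group on it. In the partner, C4 and C7 are the two ends of a triple bond. C4 carries the difluoromethyl group, and C7 carries only a hydrogen.

As drawn, from left to right, this step is a 1,3-dipolar cycloaddition of a nitrone to an alkyne.

Two bonds form, C5-C7 and O6-C4. In the product, the difluoromethyl group therefore stands on the ring carbon next to O6, and the aryl ring stands on the ring carbon next to N1. C5-N1 drops to a single bond, and the triple bond C7-C4 ends up as a double bond. The product ring, as drawn, has five atoms: N1, O6, C4, C7 and C5.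

At the saddle point, the reacting atoms form a ring of five atoms. That saddle point and the minima on both sides were optimised at B3LYP-D3(BJ)/def2-SVP, and the other levels are single points on those structures. How high is the barrier? What does a change of level do to that number, and in which direction? What is the energy of the whole step?

Unless the sentence names something else, read every energy as electronic energy at B3LYP-D3(BJ)/def2-SVP in the gas phase and every barrier as measured from the separated molecules.

The shifts come ahead of the barriers themselves. Going from B3LYP-D3(BJ)/def2-SVP to ωB97M-V/def2-TZVP//B3LYP-D3(BJ)/def2-SVP, in electronic energy in the gas phase, raises the barrier, counted from the separated molecules, by 4.0 kcal/mol. Next, going from B3LYP-D3(BJ)/def2-SVP to ωB97X-D/6-311+G(d,p)//B3LYP-D3(BJ)/def2-SVP, in electronic energy in the gas phase, raises the barrier, counted from the separated molecules, by 5.3 kcal/mol.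

Now for the barriers themselves. One set of structures, the saddle point and the minima on both sides as optimised at B3LYP-D3(BJ)/def2-SVP, gives a barrier in electronic energy above the separated molecules in the gas phase of 7.9 kcal/mol at B3LYP-D3(BJ)/def2-SVP, 8.9 kcal/mol at M06-2X/6-31G(d), 11.9 kcal/mol at ωB97M-V/def2-TZVP and 13.2 kcal/mol at ωB97X-D/6-311+G(d,p).

That leaves the whole step, from the two starting molecules to the finished ring. The calculation has a reaction energy that comes to -47.1 kcal/mol between the separate, relaxed molecules of the two sides, in electronic energy at B3LYP-D3(BJ)/def2-SVP in the gas phase. A single point brings a reaction energy that comes to -53.9 kcal/mol between the separate, relaxed molecules of the two sides, in electronic energy at M06-2X/6-31G(d)//B3LYP-D3(BJ)/def2-SVP in the gas phase. Next comes a reaction energy that comes to -49.6 kcal/mol between the separate, relaxed molecules of the two sides, in electronic energy at ωB97M-V/def2-TZVP//B3LYP-D3(BJ)/def2-SVP in the gas phase. The last of the four is a reaction energy that comes to -47.5 kcal/mol between the separate, relaxed molecules of the two sides, in electronic energy at ωB97X-D/6-311+G(d,p)//B3LYP-D3(BJ)/def2-SVP in the gas phase.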